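Drawn structures first: `C(=O)(C[C@H](O)CC(C)C)/[CH:6]=[CH:9]/CC(C)C.[CH:3]1=[CH:5]C[CH:4]=[CH:8]1.c1cc(Nc2c(c(=O)c2=O)Nc2ccccc2)ccc1>>C(C)(C[C@H](CC([C@H:6]1[C@@H:9]([C@@H:5]2[CH:3]=[CH:8][C@H:4]1C2)CC(C)C)=O)O)C.O=c1c(c(Nc2ccccc2)c1=O)Nc1ccccc1`. The drawing shows a Diels-Alder reaction of an unsaturated carbonyl compound with a squaramide beside it.

The substrate carries a ketone with the C9-C6 double bond right beside its carbonyl carbon. C6 is the carbon joined to the carbonyl, and C9 bears an isobutyl group. A hydroxyl group sits on the chain at the other side of the ketone. The cyclopentadiene is a five-membered ring. Its double bonds are C5-C3 and C8-C4, joined through C3-C8. The diphenylsquaramide stands unchanged on both sides of the arrow. Two bonds form: C9-C5 and C6-C4. C9-C6 falls to a single bond, as do C5-C3 and C8-C4, and C3-C8 turns into a double bond.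

The forecaster had the structures, the bonds that change, the method and the questions, and no number. The forecaster reasoned that the two nitrogen-hydrogen groups of the diphenylsquaramide would bind the ketone oxygen. That binding should draw electron density out of the carbonyl and lower the acceptor orbital of the enone. The forecaster reasoned that the largest orbital coefficient would lie on C9, so C9-C5 should run ahead of C6-C4. The forecaster argued that the isobutyl group on C9 would slow the approach at that carbon and temper the gap between the two distances. Both forming bonds were expected to stay clearly unequal at the transition state. The forecaster thought that simple enones with cyclopentadiene would have low barriers in the gas phase, because the diene would be pre-organised in its reactive shape. The forecaster expected the substituent on C9 to add to the barrier and the squaramide activation to take some off.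

The coordinates and energies come from a neural network potential, OrbMol v2. The potential was fitted to ωB97M-V with def2-TZVPD. Energies and geometries both carry a correction from a small network trained on related steps at the potential's target DFT level. Barriers count from the reactant-side minimum, in gas-phase electronic energy; at the reactant end the molecules lie together as one complex.

How high is the step? The calculation yields an activation barrier of 19.2 kcal/mol. The blind forecast of 15.0 kcal/mol for the barrier turned out 4.2 kcal/mol too low. Next comes an energy change of -18.1 kcal/mol from one end of the path to the other, the products staying together as one complex. Only one starting conformer and arrangement of the partners was followed.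

Now the saddle point itself. Bond orders are Wiberg's, from GFN2-xTB. The two new bonds show a bond order of 0.41 for C9-C5 in the transition structure and a bond order of 0.19 for C6-C4. The substrate's double bond stands at a bond order of 1.41 for C9-C6. The ring bonds come to a bond order of 1.41 for C5-C3, a bond order of 1.38 for C3-C8 and a bond order of 1.53 for C8-C4.

Distances next. The computed structure shows a C9-C5 separation of 2.04 Å at the saddle point. The guess of 2.10 Å for C9-C5 lay 0.06 Å too long. The product has C9-C5 of length 1.56 Å at the path's end. For the other new bond, the product shows a C6-C4 length of 1.59 Å at the end of the path. Back at the saddle point, the calculation returns a C6-C4 length of 2.46 Å at the saddle point. The guess of 2.50 Å for C6-C4 proved 0.04 Å too long. A hydrogen bond that is not drawn joins a hydrogen on nitrogen of the diphenylsquaramide to a carbonyl oxygen (two bonds from C6) at all three points. Not drawn is a hydrogen bond at all three points, from another hydrogen on nitrogen of the diphenylsquaramide to a carbonyl oxygen (two bonds from C6). The carbonyl group on the alkene lies away from the diene (exo), and the other approach is not told here.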